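A: Look at `COC(=O)[C@:8]12C[C@H](C(N)=O)[C@H:9]([CH:6]=[CH:2]1)[O:3][C:7]2=O>>COC(=O)[C:8]1=[CH:2][CH:6]=[CH:9][C@@H](C(N)=O)C1.O=[C:7]=[O:3]`. On the left, C8 is a ring carbon that carries the ester group and the lactone carbonyl carbon C7. C8 is also joined to C2 of the ring double bond and to a methylene carbon. The methylene carbon is joined to the carbon bearing the amide group, and that carbon is joined to C9. C9 bears the lactone oxygen O3 and C6, the other end of the ring double bond.

B: Which bonds must change?

A: C8-C7 and C9-O3 break. C8-C2 rises to a double bond, C6-C9 rises to a double bond, C2-C6 drops to a single bond, and O3-C7 rises to a double bond in the carbon dioxide that leaves. The step drawn here, read from left to right, is a retro-Diels-Alder loss of carbon dioxide from the bicyclic adduct of a 2-pyrone and an alkene.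

B: What would one expect from the structures alone, before any calculation?

A: The forecaster pictured a single pericyclic motion with no charge separating. It reasoned that the ester on C8 would conjugate with the developing diene and lower the barrier.

B: And the energy of the whole step?

A: The forecaster expected the carbon dioxide and the new conjugation of the diene with the ester to pull the step forward. It also reasoned that trading two single bonds for two pi bonds would cost something.

B: Then let the calculation speak. On what terms?

A: Energies are given in electronic energy at ωB97M-V/def2-TZVP//B3LYP-D3(BJ)/def2-SVP in the gas phase, unless something else is named, and a barrier is counted from the reactant at its lowest located minimum. The climb to the saddle point comes out as a 36.7 kcal/mol barrier in electronic energy above the reactant at its lowest located minimum at ωB97M-V/def2-TZVP//B3LYP-D3(BJ)/def2-SVP in the gas phase. On the height of that saddle point, the blind forecast of 28.0 kcal/mol for the barrier in electronic energy above the reactant at its lowest located minimum at ωB97M-V/def2-TZVP//B3LYP-D3(BJ)/def2-SVP in the gas phase lies 8.7 kcal/mol under the calculated value.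

B: Now walk through the kinds of energy, starting with zero-point energy.

A: With that term the calculation has a 34.4 kcal/mol barrier in electronic energy with zero-point energy above the reactant at its lowest located minimum at ωB97M-V/def2-TZVP//B3LYP-D3(BJ)/def2-SVP in the gas phase.

B: Enthalpy?

A: Enthalpy stands at a 34.7 kcal/mol barrier in enthalpy above the reactant at its lowest located minimum at ωB97M-V/def2-TZVP//B3LYP-D3(BJ)/def2-SVP in the gas phase.

B: And free energy?

A: The harmonic treatment gives a 33.9 kcal/mol barrier in free energy (harmonic, 1 atm) above the reactant at its lowest located minimum at ωB97M-V/def2-TZVP//B3LYP-D3(BJ)/def2-SVP in the gas phase. Treating the low modes after Grimme gives a 34.0 kcal/mol barrier in free energy (low modes after Grimme, 1 atm) above the reactant at its lowest located minimum at ωB97M-V/def2-TZVP//B3LYP-D3(BJ)/def2-SVP in the gas phase.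

B: What is the standard state about?

A: The standard state of a free energy of dissolved species is the reference concentration at which each species is counted. Placed on the molar scale, the two treatments show a 33.9 kcal/mol barrier in free energy (harmonic, 1 M) above the reactant at its lowest located minimum at ωB97M-V/def2-TZVP//B3LYP-D3(BJ)/def2-SVP in the gas phase and a 34.0 kcal/mol barrier in free energy (low modes after Grimme, 1 M) above the reactant at its lowest located minimum at ωB97M-V/def2-TZVP//B3LYP-D3(BJ)/def2-SVP in the gas phase.

B: From where else can the climb be counted?

A: Back in electronic energy, the minimum at the reactant end of the path carries a 36.1 kcal/mol barrier in electronic energy above the minimum at the reactant end of the path at ωB97M-V/def2-TZVP//B3LYP-D3(BJ)/def2-SVP in the gas phase.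

B: Where does the step lead?

A: The path ends with a reaction energy of -9.1 kcal/mol in electronic energy between the minima at the two ends of the path at ωB97M-V/def2-TZVP//B3LYP-D3(BJ)/def2-SVP in the gas phase. The same two minima show a reaction energy of -13.6 kcal/mol in electronic energy between the minima at the two ends of the path at B3LYP-D3(BJ)/def2-SVP in the gas phase. The separate molecules show a reaction energy of -6.3 kcal/mol in electronic energy between the separate, relaxed molecules of the two sides at ωB97M-V/def2-TZVP//B3LYP-D3(BJ)/def2-SVP in the gas phase. The blind forecast of -14.0 kcal/mol for the reaction energy in electronic energy between the separate, relaxed molecules of the two sides at ωB97M-V/def2-TZVP//B3LYP-D3(BJ)/def2-SVP in the gas phase lies 7.7 kcal/mol under the calculated value.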